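`C[N+:6](C)([CH2-:1])[CH2:7][C@@H:9](C)C1CC1`

Which of H9-C1, H9-C9 and C7-N6 have to be made, and which broken, in `C[N+:6](C)([CH2-:1])[CH2:7][C@@H:9](C)C1CC1>>C[N:6](C)[CH3:1].C[C:9](C1CC1)=[CH2:7]`? The step drawn here, read from left to right, is an alpha',beta elimination of a free ammonium ylide over five centres, the ylide carbon taking the beta hydrogen, giving an alkene and a tertiary amine. You make one bond, H9-C1, and you break two, H9-C9 and C7-N6. What is the reactant? Its nitrogen, N6, carries the formal positive charge and four carbons: two methyl groups, the methylene carbon C7, and C1, a methylene carbon with the formal negative charge. And where does H9 start? It sits on C9, the neighbour of C7. C9 is a stereocentre in the drawing, with four different substituents: H9, C7, a methyl group and a cyclopropyl group. What do you have on the right? You have two neutral molecules. C1 now bears three hydrogens, the former H9 among them, and N6 is the nitrogen of a neutral tertiary amine with three methyl groups. C9-C7 rises to a double bond, with C7 a terminal methylene and C9 bearing the methyl and cyclopropyl groups.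

The geometries come from B3LYP-D3(BJ)/def2-SVP; the barriers, electronic energies in the gas phase, count from the reactant at its lowest located minimum. At B3LYP-D3(BJ)/def2-SVP this step's barrier is 6.8 kcal/mol, at ωB97M-V/def2-TZVP 14.6 kcal/mol: a move by +7.8 kcal/mol. For that change the class's median is +9.1 kcal/mol over 35 steps computed alike; eight of ten lie between +6.4 kcal/mol and +10.0 kcal/mol; this step lies inside that span. For a next step of this class computed alike, add the class's median to its barrier at B3LYP-D3(BJ)/def2-SVP and allow 2.7 kcal/mol either way for the barrier at ωB97M-V/def2-TZVP: among the steps counted the allowance covered eight of ten or more. On this step itself the barrier at B3LYP-D3(BJ)/def2-SVP lies 7.8 kcal/mol from the one at ωB97M-V/def2-TZVP; the median added brings it to 15.9 kcal/mol, 1.3 kcal/mol away: within the allowance. None of the 35 steps counted is this step.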